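`[Cl:9][C:2][Cl:5].CC(C)OC[C:3]#[CH:8]`

Let us start with what sits on the reacting atoms as drawn. C2 carries the two chlorine atoms, Cl9 and Cl5, and nothing else. The alkyne has two different ends: C8 bears a hydrogen, while C3 bears a methylene group, and that methylene group is joined to the oxygen of an isopropyl ether. The oxygen stands one carbon away from C3. We write the whole change out as `[Cl:9][C:2][Cl:5].CC(C)OC[C:3]#[CH:8]>>CC(C)OC[C:3]1=[CH:8][C@:2]1([Cl:9])[Cl:5]`. Two bonds form, C2-C8 and C2-C3, and C8-C3 drops to a double bond. The molecule on the right has a three-membered ring.

As drawn, from left to right, this step is an addition of a singlet carbene to an alkyne (a cyclopropene forms).

Before any numbers, we ask what a forecaster would say from these drawings alone. One would expect the two chlorine atoms to donate lone-pair density into the empty orbital of C2, which would make this carbene less reactive than a bare one. The forecaster reasoned that such a carbene should add to the alkyne over a barrier and not without one. The forecaster judged an alkyne a poorer partner than an alkene. The forecaster also guessed a figure for the barrier above the complex. The forecaster pictured the empty orbital of C2 leaning toward the pi cloud, so one new bond should develop ahead of the other. That leading bond was expected to be C2-C8, because the forecaster reasoned that the end bearing only hydrogen would be the more electron-rich terminus. The ether oxygen should withdraw a little electron density from C3, which should make that end less nucleophilic. The alkoxymethyl group on C3 was expected to hinder that end as well. The forecaster argued that a favourable addition should have an early transition state. No second stage was expected either, and the second bond should close in the same descent.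

Now we walk along the path, and what we want to watch are the distances from C2 to the two alkyne carbons and the bond orders that go with them. A word on the numbers first: unless something else is named, an energy here is an electronic energy at B3LYP-D3(BJ)/def2-SVP in the gas phase, and a barrier is counted from the complex of the two partners. Likewise, by bond order is meant the Wiberg bond order in the IAO basis, by charge the IAO charge.

Our first stop shows where C2 stands relative to C8 and C3. 3% into the stretch of the path in which the bonds change, the electronic energy at B3LYP-D3(BJ)/def2-SVP in the gas phase stands at 1.5 kcal/mol above the complex of the two partners; C2-C8 is 2.81 Å long (bond order 0.09), C2-C3 is 2.61 Å long (0.07).

Now we go up to the saddle point. Where on the path does it lie? The transition state comes at 32% of the stretch of the path in which the bonds change. We look at the same two contacts there. 32% into the stretch of the path in which the bonds change, the electronic energy at B3LYP-D3(BJ)/def2-SVP in the gas phase stands at 4.1 kcal/mol above the complex of the two partners; C2-C8 is 2.55 Å long (bond order 0.29), C2-C3 is 2.12 Å long (0.30).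

At 32% of that stretch the path is not yet at its end: the energy there lies 71.5 kcal/mol above the minimum at the product end of the path. The calculation gives a -67.4 kcal/mol reaction energy in electronic energy between the minima at the two ends of the path at B3LYP-D3(BJ)/def2-SVP in the gas phase.

How high is the saddle point over the complex of the partners? The climb comes out as a barrier of 4.1 kcal/mol in electronic energy above the complex of the two partners at B3LYP-D3(BJ)/def2-SVP in the gas phase. Beside it stands a barrier of 7.7 kcal/mol in electronic energy above the complex of the two partners at ωB97M-V/def2-TZVP//B3LYP-D3(BJ)/def2-SVP in the gas phase. On the height, the blind forecast of 10.0 kcal/mol for the barrier in electronic energy above the complex of the two partners at B3LYP-D3(BJ)/def2-SVP in the gas phase was 5.9 kcal/mol too high.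

The blind forecast that the transition state would be early holds: judged by how far the bond changes have come, the transition state is early.

Do the two new bonds change together or one after the other? We take the saddle point again. At the transition state, C2-C3 and C2-C8 are about equally far along. We can also mark off each new bond on the path as a whole. C2-C8 reaches half of its change at 49% of the stretch of the path in which the bonds change, and C2-C3 reaches half of its change at 44% of that stretch. As for the sequence, the blind forecast that C2-C8 would change before C2-C3 along the path has the numbers leaning against it: the lengths at the saddle point and these halfway marks put C2-C3 ahead, though not by enough on every measure for a firm call.

One matter remains on the board, the shape of the whole path: the forecast that the path would run in one stage holds: the path has a single stage.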